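What do the drawn structures say before any energy is asked for? In `C[C:7](C)=[CH2:4]` the carbon C7 carries two methyl groups and is doubly bonded to the methylene end C4. In `O=[CH:2][NH:3]O` the carbon C2 is a formyl carbon, bearing one hydrogen and a doubly bonded oxygen, and it is joined to N3, which carries one hydrogen and a hydroxyl group. The product `C[C:7](C)([CH:2]=O)[CH2:4][NH:3]O` has the formyl group on C7 and the hydroxylamino group on C4.

Which bonds have to change for that? C7-C2 forms and C4-N3 forms. N3-C2 breaks, and C7-C4 drops to a single bond. The amide bond is thus laid open across the alkene. At the saddle point the reacting atoms C7, C4, N3 and C2 form a ring of four atoms.

How high is that saddle point, and how much does the answer depend on the level that is asked? A number means nothing until its convention is fixed: the level is B3LYP-D3(BJ)/def2-SVP in the gas phase and the energies are given in electronic energy, unless something else is named; a barrier is counted from the separated molecules. All stationary points were optimised there, and every other level is a single point on those structures.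

With that settled, the step has a barrier in electronic energy above the separated molecules at B3LYP-D3(BJ)/def2-SVP in the gas phase that comes to 44.4 kcal/mol. What does the same name without its added term give? The single points yield a barrier in electronic energy above the separated molecules at B3LYP/def2-SVP//B3LYP-D3(BJ)/def2-SVP in the gas phase that comes to 51.0 kcal/mol. And the remaining level? There the step shows a barrier in electronic energy above the separated molecules at ωB97M-V/def2-TZVP//B3LYP-D3(BJ)/def2-SVP in the gas phase that comes to 48.5 kcal/mol.

How far does each of these stand from the geometry's own level? Taking the levels in the same order, set against B3LYP-D3(BJ)/def2-SVP, B3LYP/def2-SVP//B3LYP-D3(BJ)/def2-SVP raises the barrier, counted from the separated molecules, by 6.6 kcal/mol, both in electronic energy in the gas phase. For the remaining one, set against B3LYP-D3(BJ)/def2-SVP, ωB97M-V/def2-TZVP//B3LYP-D3(BJ)/def2-SVP raises the barrier, counted from the separated molecules, by 4.1 kcal/mol, both in electronic energy in the gas phase.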